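The reaction is `C[N-:2][N+:3]#[C:5]C(F)(F)F.CC(C)[C:8]#[CH:1]>>CC(C)[c:8]1[c:5](C(F)(F)F)[n:3][n:2](C)[cH:1]1`. In `C[N-:2][N+:3]#[C:5]C(F)(F)F` the nitrogen N2 carries a methyl group and a formal negative charge, N3 carries the formal positive charge, and C5 bears the trifluoromethyl group. In `[CH:1]#[C:8]C(C)C` the carbon C8 bears the isopropyl group, while C1 is the terminal carbon with one hydrogen. Two bonds form, C5-C8 and N2-C1, and the reacting atoms make a ring of five atoms at the transition state. In the product `CC(C)c1cn(C)nc1C(F)(F)F` the isopropyl and trifluoromethyl groups stand on neighbouring ring carbons.

The forecaster reasoned that the trifluoromethyl group would make C5 eager for the alkyl alkyne and would keep the barrier down. It reasoned further that placing the two largest groups side by side should cost something extra at the transition state. The forecaster thought that the three-atom unit N2, N3, C5 could be bent with ease, so that the barrier should stay in the range usual for such additions. For the reaction energy, the forecaster argued that two pi bonds of a charge-separated molecule and an alkyne would be exchanged for two sigma bonds within an aromatic ring, so that a great release of energy was expected. The substituents were expected to alter this only slightly.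

An energy needs its convention: the level is ωB97M-V/def2-TZVP//B3LYP-D3(BJ)/def2-SVP in the gas phase and the energies are given in electronic energy, unless something else is named; a barrier is counted from the separated molecules. The saddle point lies at an 8.5 kcal/mol barrier in electronic energy above the separated molecules at ωB97M-V/def2-TZVP//B3LYP-D3(BJ)/def2-SVP in the gas phase. Concerning this height, the blind forecast of 12.0 kcal/mol for the barrier in electronic energy above the separated molecules at ωB97M-V/def2-TZVP//B3LYP-D3(BJ)/def2-SVP in the gas phase lies 3.5 kcal/mol over the calculated value. The two sides of the equation are linked by a reaction energy in electronic energy between the separate, relaxed molecules of the two sides at ωB97M-V/def2-TZVP//B3LYP-D3(BJ)/def2-SVP in the gas phase that comes to -116.6 kcal/mol. The blind forecast of -82.0 kcal/mol for the reaction energy in electronic energy between the separate, relaxed molecules of the two sides at ωB97M-V/def2-TZVP//B3LYP-D3(BJ)/def2-SVP in the gas phase lies 34.6 kcal/mol over the calculated value.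

The same saddle point can be quoted in other kinds of energy. As the next kind, going from electronic energy to electronic energy with zero-point energy at B3LYP-D3(BJ)/def2-SVP in the gas phase moves the barrier, counted from the separated molecules, by 0.7 kcal/mol, which counts as about the same. The enthalpy of activation is the difference in enthalpy between the transition state and the starting molecules, that is, the electronic energy with zero-point and thermal contributions included on both sides. For this quantity, going from electronic energy to enthalpy at B3LYP-D3(BJ)/def2-SVP in the gas phase moves the barrier, counted from the separated molecules, by 0.4 kcal/mol, which counts as about the same. With the free energy, going from electronic energy to free energy (harmonic, 1 atm) at B3LYP-D3(BJ)/def2-SVP in the gas phase raises the barrier, counted from the separated molecules, by 14.3 kcal/mol. The calculation then yields a 22.8 kcal/mol barrier in free energy (harmonic, 1 atm) above the separated molecules at ωB97M-V/def2-TZVP//B3LYP-D3(BJ)/def2-SVP in the gas phase. Changing the standard state leads to a 20.9 kcal/mol barrier in free energy (harmonic, 1 M) above the separated molecules at ωB97M-V/def2-TZVP//B3LYP-D3(BJ)/def2-SVP in the gas phase. Treating the low modes differently gives a 23.0 kcal/mol barrier in free energy (low modes after Grimme, 1 atm) above the separated molecules at ωB97M-V/def2-TZVP//B3LYP-D3(BJ)/def2-SVP in the gas phase. With both changes in place the result is a 21.1 kcal/mol barrier in free energy (low modes after Grimme, 1 M) above the separated molecules at ωB97M-V/def2-TZVP//B3LYP-D3(BJ)/def2-SVP in the gas phase.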